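`[CH2:1]=[CH:6][CH:5]=[CH2:9].c1cc(C[CH:7]=[O:8])ccn1`

Start with the drawings. The aldehyde `[O:8]=[CH:7]Cc1ccncc1` offers its carbon-oxygen double bond, C7 and O8, and a diene brings the four carbons C1, C6, C5 and C9. In the hydrogen member the diene is `[CH2:1]=[CH:6][CH:5]=[CH2:9]`, with nothing but hydrogens on its ends. In the methylthio member it is `[CH2:1]=[CH:6]/[CH:5]=[CH:9]/SC`, with the methylthio group on C9, a carbon that bonds to O8 in the product, and a plain methylene end at C1. Two bonds form, C1-C7 and C9-O8, and each product holds a six-membered ring with one oxygen in it: `[CH2:1]=[CH:6][CH:5]=[CH2:9].c1cc(C[CH:7]=[O:8])ccn1>>c1cc(C[C@@H:7]2[CH2:1][CH:6]=[CH:5][CH2:9][O:8]2)ccn1` for the hydrogen member and `CS/[CH:9]=[CH:5]/[CH:6]=[CH2:1].c1cc(C[CH:7]=[O:8])ccn1>>CS[C@H:9]1[CH:5]=[CH:6][CH2:1][C@H:7](Cc2ccncc2)[O:8]1` for the methylthio member.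

The forecaster reasoned that the lone pair on sulfur would raise the filled frontier orbital of the diene and push electron density onto C1. C1 should then attack the electrophilic carbonyl carbon C7. Positive character developing at C9 should be stabilised by the sulfur beside it. Butadiene would pair less well with the weakly electrophilic aldehyde. The forecaster expected the methylthio diene to have the lower barrier and guessed a definite gap between the two.

For the energies, unless something else is named, barriers are counted from the separated molecules and given in electronic energy, in the gas phase, at ωB97M-V/def2-TZVP//B3LYP-D3(BJ)/def2-SVP. On the choice between the two dienes, the blind forecast that the methylthio member would have the lower barrier holds: the barrier in electronic energy above the separated molecules at ωB97M-V/def2-TZVP//B3LYP-D3(BJ)/def2-SVP in the gas phase for the methylthio member, 17.9 kcal/mol, is lower than that for the hydrogen member, 24.4 kcal/mol. The blind forecast of 3.0 kcal/mol for the gap by which the methylthio member would lie below the other, both barriers taken in electronic energy above the separated molecules at ωB97M-V/def2-TZVP//B3LYP-D3(BJ)/def2-SVP in the gas phase, came out 3.5 kcal/mol too small. In the calculation, the barrier in electronic energy above the separated molecules at ωB97M-V/def2-TZVP//B3LYP-D3(BJ)/def2-SVP in the gas phase of the methylthio member lies 6.5 kcal/mol below that of the hydrogen member.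

The transition states come next. For how far each new bond has come, the bond orders are of Wiberg's kind, in the IAO basis, at B3LYP-D3(BJ)/def2-SVP. The bond to ask about now is C9-O8, at the carbon that carries the group. The share of its change in bond order that C9-O8 has made at the transition state of the methylthio member, 23%, is smaller than that at the transition state of the hydrogen member, 36%. The other new bond is C1-C7, and there the share of its change in bond order that C1-C7 has made at the transition state of the methylthio member, 55%, is larger than that at the transition state of the hydrogen member, 47%. At the transition state of the methylthio member, C9-O8 is less advanced than C1-C7. The mean share of their change in bond order that the two forming bonds have made at the transition state of the hydrogen member, 41%, and that at the transition state of the methylthio member, 39%, are about the same.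

How evenly do the two bonds change? The synchronicity at the transition state of the hydrogen member, 0.86, is larger than that at the transition state of the methylthio member, 0.58. Along the path, the transition state of the hydrogen member is central, and the transition state of the methylthio member is early. At the end of the step, the reaction energy in electronic energy between the separate, relaxed molecules of the two sides at ωB97M-V/def2-TZVP//B3LYP-D3(BJ)/def2-SVP in the gas phase for the hydrogen member, -29.0 kcal/mol, is higher than that for the methylthio member, -33.3 kcal/mol.

Does the share of change made by C9-O8 go along with the barrier here?

In this pair the lower barrier in electronic energy above the separated molecules at ωB97M-V/def2-TZVP//B3LYP-D3(BJ)/def2-SVP in the gas phase goes with the smaller share of its change in bond order that C9-O8 has made at the transition state.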